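The bonds at issue in this case are to be read from the drawn step, `c1cc(O)ccc1C(=O)/[CH:7]=[CH:8]/c1sccc1.[CH:4]1C[CH:2]=[CH:6][CH:1]=1>>c1cc(sc1)[C@H:8]1[C@H:4]2C[C@H:2]([CH:6]=[CH:1]2)[C@@H:7]1C(=O)c1ccc(cc1)O`. Two bonds form, C8-C4 and C7-C2, and no bond breaks outright. C7-C8 becomes a single bond, as do C4-C1 and C6-C2, while C1-C6 rises to a double bond. In kind, the step is a Diels-Alder reaction.

Consider next what sits on the reacting atoms. C7 carries the ketone carbonyl, whose far side holds the hydroxyphenyl ring, and C8 carries the thiophene ring. In the cyclopentadiene, C4 and C2 are the ring carbons bonded to the methylene carbon, and in the product that methylene carbon bridges them. The alkene carbons of the substrate thus bear different groups. Do the two new bonds then have equal length at the transition state, and does one carry a greater bond order than the other? What becomes of the bonds whose order has to change? OrbMol v2 (a neural network potential) gave structures and energies. The potential was fitted to ωB97M-V with def2-TZVPD. A small network trained on like steps at the potential's target DFT level corrected geometries and energies alike.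

In what follows, GFN2-xTB provided charges and Wiberg bond orders. Of the two new bonds, C8-C4 at the saddle, 2.12 Å, is shorter than C7-C2, 2.28 Å. Their bond orders are C8-C4 with a bond order of 0.36 at the saddle point and C7-C2 with a bond order of 0.28. The alkene bond of the substrate appears as C7-C8 with a bond order of 1.40. In the ring of the cyclopentadiene, the computation yields C4-C1 with a bond order of 1.43, C1-C6 with a bond order of 1.41 and C6-C2 with a bond order of 1.47. And the charge? The cyclopentadiene has given up electron density at the saddle point, and the substrate has taken up electron density at the transition state. The two new bonds appear as C8-C4 at 1.57 Å at the product end of the path and C7-C2 at 1.57 Å at the end of the path.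

What is the barrier, and where does the step finish? For the energies, barriers are counted from the two partners' complex, in gas-phase electronic energy. The step has a 19.6 kcal/mol barrier. For the step as drawn, the optimised structures give a reaction energy that comes to -19.3 kcal/mol, between the path's two minima. A single arrangement and conformer of the partners was followed, and a lower one may exist. The carbonyl group on the alkene lies under the diene (endo), and the other approach is not told here.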